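`CC[C@:10]12[CH:5]=[CH:8][C@H:7]([CH2:1][CH2:11]1)[C:6](C#N)=[C:2]2C#N`

Of the two bridgehead carbons in the reactant, C10 carries an ethyl group and C7 a hydrogen; the adjacent alkene carbons C2 and C6 each carry a cyano group, and the alkene carbons C5 and C8 each carry a hydrogen: `CC[C@:10]12[CH:5]=[CH:8][C@H:7]([CH2:1][CH2:11]1)[C:6](C#N)=[C:2]2C#N>>CC[c:10]1[cH:5][cH:8][cH:7][c:6](C#N)[c:2]1C#N.[CH2:1]=[CH2:11]`. The step drawn here, read from left to right, is a retro-Diels-Alder loss of an alkene from a bicyclooctadiene to an arene. Three bridges, each two carbons long, join C10 and C7 in the reactant. C5 and C8 form one bridge and C2 and C6 another, each joined by a drawn double bond, while the methylene carbons C1 and C11 form the third, joined by a single bond. Two bonds break, C10-C11 and C7-C1, and they are the two links of the saturated bridge to the bridgeheads. C1-C11 rises to a double bond, and this bridge departs as ethene. The drawing shows no new bond between atoms that were unbonded in the reactant. C10 has four carbon neighbours in the reactant and three in the arene. C7 has three carbon neighbours and a hydrogen in the reactant, and two carbon neighbours and a hydrogen in the arene. The six carbons C10, C5, C8, C7, C6 and C2 make up the six-membered ring of the arene, in which the three substituted carbons stand in a row. Each barrier stands above the reactant at its lowest located minimum; no structure was relaxed in a solvent model: each such model acts on the gas-phase geometries as they are; the level is B3LYP-D3(BJ)/def2-SVP throughout, and the kind of energy is electronic. This step's barrier is 28.3 kcal/mol in the gas phase and 27.2 kcal/mol in a conductor-like polarizable continuum model of acetonitrile: the change of medium shifts the barrier by -1.1 kcal/mol. Among the steps counted for the class, 158 in all, this change of medium moves the barrier by -0.7 kcal/mol in the median; -1.2 kcal/mol to -0.1 kcal/mol covers eight of ten steps; this step is one of the counted; it lies within that span. Where a further step of this class comes in, its barrier in the gas phase less 0.7 kcal/mol stands for the one in the conductor-like model of acetonitrile, in most cases within 0.6 kcal/mol, the farthest that the span runs from its median; the margin is as wide as the shift scatters in the class and says nothing of a model's accuracy; more than half of the median shift is margin here (0.6 kcal/mol of 0.7 kcal/mol): the direction carries to a further step, the size much less so. Taking this step as the case, 28.3 kcal/mol less 0.7 kcal/mol is 27.6 kcal/mol, and the calculation in the conductor-like model of acetonitrile has 27.2 kcal/mol, a distance of 0.4 kcal/mol, inside the margin; had nothing been taken off, 1.1 kcal/mol would lie between the two.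

How often such an estimate holds was counted on some computed cases of the class; for further cases it may hold less often.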